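Start with the drawing, `O=[N+]([O-])/[CH:1]=[CH:4]/[CH:9]=[CH2:3].C[C:7](C(=O)C(F)(F)F)=[CH2:2]>>C[C@:7]1(C(=O)C(F)(F)F)[C@@H:1]([N+](=O)[O-])[CH:4]=[CH:9][CH2:3][CH2:2]1`, and read off what sits on the atoms that react. C1 carries the nitro group, and C3 is a bare methylene end. C7 carries a methyl group and the trifluoroacetyl group, and C2 is again a methylene end. Partner A is `[CH2:3]=[CH:9]/[CH:4]=[CH:1]/[N+](=O)[O-]`, which bears C1, C3, C4 and C9, and partner B is `[CH2:2]=[C:7](C)C(=O)C(F)(F)F`, which bears C2 and C7. As drawn, from left to right, this step is a Diels-Alder reaction.

What has to change? Two bonds form, C3-C2 and C1-C7, and the product is a ring of six carbons. C3-C9 drops to a single bond, C4-C1 drops to a single bond, and C2-C7 drops to a single bond, while C9-C4 rises to a double bond. Now look at the two new links. One joins two methylene ends; the other joins the carbon with the nitro group to the carbon with the methyl and trifluoroacetyl groups. That leaves you some open questions. Do the two new bonds grow in step? Which partner gives electrons? How high is the climb, and where does the step end?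

Go to the saddle point, which is endo, with the reacting atoms in a ring of six atoms. In the calculation its forming bonds measure 2.00 Å for C3-C2 and 2.78 Å for C1-C7 at the transition state. Charges are IAO charges and bond orders are Wiberg bond orders in the IAO basis, at B3LYP-D3(BJ)/def2-SVP. How far has each bond come? You find C3-C2 with a bond order of 0.50 at the transition state and C1-C7 with a bond order of 0.14. Put as progress, C3-C2 stands at 49% of its change in bond order, and C1-C7 stands at 14% of its change in bond order. Along the path C1-C7 lags behind C3-C2. The path runs in two stages through a single transition state, with no minimum between them. And where does this point lie between reactant and product? The two forming bonds have made 31% of their change in bond order on average at the transition state, and this is an early transition state.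

Which partner gives electrons, then? Start with the orbitals: the gap from the HOMO of partner A to the LUMO of partner B at B3LYP-D3(BJ)/def2-SVP, 5.1 eV, and the gap from the HOMO of partner B to the LUMO of partner A at B3LYP-D3(BJ)/def2-SVP, 4.9 eV, are about the same. Now the charges: partner A has given up 0.05 e of charge at the transition state, and partner B has taken up 0.05 e of charge at the transition state.

How high is the climb? Unless something else is named, an energy here is a free energy (harmonic, 1 M) at ωB97M-V/def2-TZVP on geometries from B3LYP-D3(BJ)/def2-SVP in the gas phase and a barrier is counted from the separated molecules. The computed path has to cross a barrier that comes to 30.2 kcal/mol above the separated molecules, in free energy (harmonic, 1 M) at ωB97M-V/def2-TZVP//B3LYP-D3(BJ)/def2-SVP in the gas phase. And where does the step end? The calculation closes it with a reaction energy that comes to -25.2 kcal/mol between the separate, relaxed molecules of the two sides, in free energy (harmonic, 1 M) at ωB97M-V/def2-TZVP//B3LYP-D3(BJ)/def2-SVP in the gas phase.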